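`CCC(=O)/[CH:4]=[S+:2]/[O-:8].CS[CH:9]=[CH2:1]`

Two bonds have to be made, C4-C9 and O8-C1, and the reaction as drawn is `CCC(=O)/[CH:4]=[S+:2]/[O-:8].CS[CH:9]=[CH2:1]>>CCC(=O)[C@@H:4]1[S:2][O:8][CH2:1][C@H:9]1SC`. C4-S2 drops to a single bond, and so does C9-C1. The step drawn here, read from left to right, is a 1,3-dipolar cycloaddition of a sulfine (a thiocarbonyl oxide) to an alkene. This sulfine has two forms, and this step starts from the one with the larger group on carbon across from the oxygen; its barrier and reaction energy count from that form alone.

On the left stands `CCC(=O)/[CH:4]=[S+:2]/[O-:8]`. Its C4 carries the carbonyl group and one hydrogen and is doubly bonded to S2, and S2 in turn is bonded to O8. S2 bears the formal positive charge and O8 the formal negative one, so C4, S2 and O8 make up the dipole, with S2 as its middle atom. Beside it stands the alkene `[CH2:1]=[CH:9]SC`, in which C9 carries the methylthio group and C1 is a methylene end. C4 has to meet C9, and O8 has to meet C1. In the product `CCC(=O)[C@@H:4]1[S:2][O:8][CH2:1][C@H:9]1SC` a ring of five atoms closes, and the formal charges are gone. The carbonyl group stays on C4 and the methylthio group stays on C9. The transition state on this path is exo, with the carbonyl group s-cis to the C4-S2 double bond.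

Now the path, from the reactant end onward. Here the level is B3LYP-D3(BJ)/def2-SVP in the gas phase, energies are told in electronic energy and a barrier is measured from the complex of the two partners, save where something else is named. The bond orders are of Wiberg's kind, in the IAO basis. Take the atom pairs C4 and C9, O8 and C1: once 3% of the stretch of the path in which the bonds change lies behind, the electronic energy at B3LYP-D3(BJ)/def2-SVP in the gas phase has come to 12.2 kcal/mol above the complex of the two partners; C4-C9 measures 2.73 Å (bond order 0.06), O8-C1 measures 2.44 Å (0.08).

How high is the climb? The calculation gives a 22.7 kcal/mol barrier at B3LYP-D3(BJ)/def2-SVP in the gas phase, in electronic energy, above the complex of the two partners. Beside it stands a 31.1 kcal/mol barrier at ωB97M-V/def2-TZVP//B3LYP-D3(BJ)/def2-SVP in the gas phase, in electronic energy, above the complex of the two partners.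

Where does the transition state lie? The transition state is reached at 43% of the stretch of the path in which the bonds change.

How far have C4-C9 and O8-C1 changed at that point? The two forming bonds have made 38% of their change in bond order at the transition state, on average: by that measure (under 40% early, over 60% late) it is early; where it lies on the way, in per cent of the stretch, is another measure. The path has a single stage.

On the far side of the transition state, look again at the pairs C4 and C9, O8 and C1: once 96% of the stretch of the path in which the bonds change lies behind, the electronic energy at B3LYP-D3(BJ)/def2-SVP in the gas phase has come to 13.8 kcal/mol below the complex of the two partners; C4-C9 measures 1.82 Å (bond order 0.86), O8-C1 measures 1.44 Å (0.96).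

The point at 96% of that stretch is not the path's end: its energy stands 12.5 kcal/mol above the minimum at the product end of the path. The step has a -26.3 kcal/mol reaction energy at B3LYP-D3(BJ)/def2-SVP in the gas phase, in electronic energy, between the minima at the two ends of the path.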